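On first sight of the two structures the forecaster thought that the two ends of the dipole would be very different. The reaction as drawn is `COC(=O)[N-:5][N+:1](C)=[CH2:7].c1cc([C:4]#[CH:3])ccn1>>COC(=O)[N:5]1[N:1](C)[CH2:7][CH:3]=[C:4]1c1ccncc1`. The step drawn here, read from left to right, is a 1,3-dipolar cycloaddition of an azomethine imine to an alkyne. Partner A is `[CH2:7]=[N+:1](C)[N-:5]C(=O)OC`, which bears N1, N5 and C7, and partner B is `[CH:3]#[C:4]c1ccncc1`, which bears C3 and C4.

In partner A, N1 carries a methyl group and a double bond to the methylene carbon C7, and it bears the formal positive charge. N5 is joined to N1 and bears the formal negative charge and the ester group. In partner B, the terminal carbon C3 is triply bonded to C4, and C4 carries a pyridine ring through the ring carbon opposite the ring nitrogen. Two bonds form, C7-C3 and N5-C4. The product contains a five-membered ring. As drawn, C7-N1 drops to a single bond and C3-C4 drops to a double bond. The ester group stays on N5, the methyl group stays on N1 and the pyridine ring stays on C4, while C3 keeps its hydrogen.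

The forecaster reasoned that N5 would be the nucleophilic end of the dipole and that C7 would be its electrophilic end. It thought that the ester group would temper the charge on N5. The forecaster expected the two new bonds to develop unequally at the transition state. It reasoned that the terminal carbon C3 would approach the flat methylene carbon C7 readily. It argued that C4 would have to approach N5 past both the pyridine ring and the ester group. The forecaster expected C7-C3 to be the shorter contact, and it expected N5-C4 to be noticeably longer. For the barrier the forecaster judged that the alkyne was not strongly activated and that the ester group stabilized the dipole. It reasoned that the entropic cost of bringing two molecules together would come on top of the electronic barrier. The forecaster pictured both forming bonds still distant from their final lengths and the alkyne already bending, and it concluded that the transition state would be central.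

The optimised saddle point has a single imaginary frequency of 340i cm-1. The new carbon-carbon contact appears with C7-C3 at 2.16 Å at the transition state; the forecast of 2.25 Å for C7-C3 is 0.09 Å longer than the calculated value and counts as a hit. The carbon-nitrogen contact appears with N5-C4 at 2.52 Å; the forecast of 2.50 Å for N5-C4 is 0.02 Å shorter than the calculated value and counts as a hit. For reference, the path ends with C7-C3 at 1.51 Å at the product end of the path and N5-C4 at 1.42 Å.

How far have the bonds come in electronic terms? By bond order is meant the Wiberg bond order in the IAO basis, at B3LYP-D3(BJ)/def2-SVP. The saddle point carries a C7-C3 bond order of 0.34 at the transition state and an N5-C4 bond order of 0.16. The bonds already present show a C7-N1 bond order of 1.40 and a C3-C4 bond order of 2.50. Expressed as progress, C7-C3 has made 33% of its change in bond order, and N5-C4 has made 15% of its change in bond order. The two forming bonds have made 24% of their change in bond order on average. The blind forecast that the transition state would be central does not hold: the saddle point is early. The path runs in one stage, and along the path C7-C3 changes before N5-C4. Another view comes from the reaction coordinate, where of the stretching of the two forming bonds in the imaginary mode, C7-C3 makes up 88%.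

Turning to the frontier orbitals, the calculation places the HOMO of partner A at -6.0 eV at B3LYP-D3(BJ)/def2-SVP and the LUMO of partner B at -1.7 eV at B3LYP-D3(BJ)/def2-SVP. For the opposite pairing come the HOMO of partner B at -7.2 eV at B3LYP-D3(BJ)/def2-SVP and the LUMO of partner A at -1.6 eV at B3LYP-D3(BJ)/def2-SVP. The gap from the HOMO of partner B to the LUMO of partner A at B3LYP-D3(BJ)/def2-SVP, 5.6 eV, is larger than the gap from the HOMO of partner A to the LUMO of partner B at B3LYP-D3(BJ)/def2-SVP, 4.4 eV.

Now to the energies: the level is PBE0-D3(BJ)/def2-TZVP//B3LYP-D3(BJ)/def2-SVP in the gas phase and the energies are given in free energy (low modes after Grimme, 1 atm), unless something else is named; a barrier is counted from the separated molecules. The price of deforming each partner to its saddle-point geometry comes first: the electronic distortion energy of partner A at B3LYP-D3(BJ)/def2-SVP in the gas phase, 8.1 kcal/mol, and that of partner B, 7.1 kcal/mol, are about the same. Against these costs stands an electronic interaction energy of -16.4 kcal/mol between the two distorted partners at the transition state at B3LYP-D3(BJ)/def2-SVP in the gas phase. Taking the step from start to finish, the calculation arrives at a reaction energy in free energy (low modes after Grimme, 1 atm) between the separate, relaxed molecules of the two sides at PBE0-D3(BJ)/def2-TZVP//B3LYP-D3(BJ)/def2-SVP in the gas phase that comes to -49.9 kcal/mol. For the passage over the saddle point it reports a barrier in free energy (low modes after Grimme, 1 atm) above the separated molecules at PBE0-D3(BJ)/def2-TZVP//B3LYP-D3(BJ)/def2-SVP in the gas phase that comes to 16.6 kcal/mol. The blind forecast of 23.0 kcal/mol for the barrier in free energy (low modes after Grimme, 1 atm) above the separated molecules at PBE0-D3(BJ)/def2-TZVP//B3LYP-D3(BJ)/def2-SVP in the gas phase lies 6.4 kcal/mol over the calculated value.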